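`COc1cccc(C[CH2:3][C:4](=O)[CH:1]=[N+:8]=[N-:6])c1`

Which bonds have to be made and broken here: C3-C1, C3-C4, C1-N8? Read them off the reaction as drawn: `COc1cccc(C[CH2:3][C:4](=O)[CH:1]=[N+:8]=[N-:6])c1>>COc1cccc(C[CH2:3][CH:1]=[C:4]=O)c1.[N:8]#[N:6]`. The step drawn here, read from left to right, is a Wolff rearrangement.

What is the reactant? You have a benzene ring with a methoxy group and, meta to that group, a side chain. Walk along the chain from the ring: an unlabelled methylene carbon, then C3, another methylene carbon, then C4, the carbonyl carbon, and the chain ends at C1. C1 bears one hydrogen and a double bond to N8. N8 carries a formal plus charge and a double bond to N6, which carries a formal minus charge. You are looking at a diazo ketone, with C1 as its diazo carbon.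

What happens at C1? C1-N8 breaks, and N8 leaves with N6 as neutral dinitrogen, in which N8-N6 is a triple bond. And what happens at C3? C3 passes from C4 to C1: C3-C4 breaks, and C3-C1 is the new bond. Now look at the two carbons that lost a partner. C4-C1 rises to a double bond. C4 then stands between C1 and its oxygen, with a double bond on each side, and that makes the organic product a ketene. C1 in that ketene bears one hydrogen, C3 and C4.

The geometries are those optimised in the gas phase, and a solvent model enters by single-point energies on them; as its zero a barrier has the reactant at its lowest located minimum; all barriers rest on electronic energies from B3LYP-D3(BJ)/def2-SVP. The barrier of this step is 43.0 kcal/mol in a conductor-like polarizable continuum model of acetonitrile, 43.8 kcal/mol in the SMD (solvation model based on density) continuum model of acetonitrile; the shift with the change of model is +0.8 kcal/mol. Looking at all 110 counted steps of this class, this change of model moves the barrier by +0.6 kcal/mol in the median; +0.3 kcal/mol to +0.8 kcal/mol covers eight of ten steps; this step is one of the counted; it lies at the upper edge of that span. Turning to a further step of this class, the barrier in the SMD model of acetonitrile is estimated as the one in the conductor-like model of acetonitrile plus 0.6 kcal/mol, plus or minus 0.3 kcal/mol, the span's greatest distance from the median; that margin is on the change of model alone. This step's barrier by the rule is 43.0 kcal/mol plus 0.6 kcal/mol, which is 43.6 kcal/mol; in the SMD model of acetonitrile the calculation finds 43.8 kcal/mol, a distance of 0.2 kcal/mol, inside the margin; with nothing added the gap would be 0.8 kcal/mol. On the same geometries the more reliable ωB97M-V/def2-TZVP puts this step's gas-phase barrier 10.5 kcal/mol lower than B3LYP-D3(BJ)/def2-SVP does.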